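In `C[CH3:8]` the reacting carbon C8 carries a methyl group and two hydrogens beside H8. In `N[NH:3][N:9]=O` the nitrogen N3 carries an amino group and one hydrogen of its own, and its neighbour N9 bears an oxygen through a double bond. Neither molecule is drawn with a formal charge. The two sides of `C[CH3:8].N[NH:3][N:9]=O>>C[CH2:8][N:9]=O.N[NH2:3]` differ by an exchange of partners: H8 passes from C8 to N3, and N9 passes from N3 to C8. In the same step C8-H8 breaks, N3-N9 breaks, H8-N3 forms and C8-N9 forms. The methyl group on C8, the amino group on N3 and the oxygen on N9 stay in place. The products are `C[CH2:8][N:9]=O`, with N9 now on C8, and `N[NH2:3]`, with the former H8 now on N3. At the saddle point the reacting atoms C8, H8, N3 and N9 form a ring of four atoms.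

That saddle point and the minima on both sides were optimised at B3LYP-D3(BJ)/def2-SVP; every other level in the series is a single point on those geometries. How high above the separated molecules does the saddle point stand at the level of its own optimisation? What does each single-point level give for it, and what for the energy between the two sides? By how much does each single-point barrier differ from the barrier at the level of the geometry?

What follows is electronic energy at B3LYP-D3(BJ)/def2-SVP in the gas phase wherever nothing else is named, with each barrier counted from the separated molecules. The calculation finds a barrier of 67.7 kcal/mol in electronic energy above the separated molecules at B3LYP-D3(BJ)/def2-SVP in the gas phase. The second level of the series yields a barrier of 71.7 kcal/mol in electronic energy above the separated molecules at B3LYP/def2-SVP//B3LYP-D3(BJ)/def2-SVP in the gas phase. Next comes a barrier of 80.7 kcal/mol in electronic energy above the separated molecules at M06-2X/def2-TZVP//B3LYP-D3(BJ)/def2-SVP in the gas phase. The series closes with a barrier of 80.0 kcal/mol in electronic energy above the separated molecules at ωB97M-V/def2-TZVP//B3LYP-D3(BJ)/def2-SVP in the gas phase.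

Now the reaction energies, level by level in the same order. The optimised minima carry a reaction energy of 18.9 kcal/mol in electronic energy between the separate, relaxed molecules of the two sides at B3LYP-D3(BJ)/def2-SVP in the gas phase. Single points on those minima return a reaction energy of 19.1 kcal/mol in electronic energy between the separate, relaxed molecules of the two sides at B3LYP/def2-SVP//B3LYP-D3(BJ)/def2-SVP in the gas phase. Next comes a reaction energy of 12.6 kcal/mol in electronic energy between the separate, relaxed molecules of the two sides at M06-2X/def2-TZVP//B3LYP-D3(BJ)/def2-SVP in the gas phase. The series closes with a reaction energy of 13.0 kcal/mol in electronic energy between the separate, relaxed molecules of the two sides at ωB97M-V/def2-TZVP//B3LYP-D3(BJ)/def2-SVP in the gas phase.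

There remain the shifts of the barrier against the level of the geometry. For the first single-point level, in electronic energy in the gas phase, the change from B3LYP-D3(BJ)/def2-SVP to B3LYP/def2-SVP//B3LYP-D3(BJ)/def2-SVP raises the barrier, counted from the separated molecules, by 4.1 kcal/mol. For the second, in electronic energy in the gas phase, the change from B3LYP-D3(BJ)/def2-SVP to M06-2X/def2-TZVP//B3LYP-D3(BJ)/def2-SVP raises the barrier, counted from the separated molecules, by 13.1 kcal/mol. For the third, in electronic energy in the gas phase, the change from B3LYP-D3(BJ)/def2-SVP to ωB97M-V/def2-TZVP//B3LYP-D3(BJ)/def2-SVP raises the barrier, counted from the separated molecules, by 12.4 kcal/mol.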